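`N#Cc1cccc([N:2]=[N+:9]=[N-:7])c1.CS(=O)(=O)/[CH:8]=[CH:3]/C`

Two bonds have to be made, N2-C8 and N7-C3, and I read both off the drawing: `N#Cc1cccc([N:2]=[N+:9]=[N-:7])c1.CS(=O)(=O)/[CH:8]=[CH:3]/C>>CS(=O)(=O)[C@@H:8]1[N:2](c2cccc(C#N)c2)[N:9]=[N:7][C@H:3]1C`. I sort the atoms. N2 is the azide nitrogen that carries the benzene ring, and that ring has a cyano group meta to it. N9 is the middle azide nitrogen. N7 is the terminal azide nitrogen. In the other reactant, C8 carries the methylsulfonyl group and C3 carries the methyl group. The two carbons share a double bond.

As drawn, from left to right, this step is a 1,3-dipolar cycloaddition of an azide to an alkene.

I will track bonds by number, so I fix the measure now. By bond order is meant the Wiberg bond order in the IAO basis.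

Next comes the bookkeeping. N2 ends up bonded to C8, to N9 and to its benzene ring. N7 ends up bonded to C3 and to N9. C8-C3 drops to a single bond. N2-N9 drops to a single bond. N9-N7 is drawn double in the product. The drawn product has a ring of five atoms: N2, N9, N7, C3 and C8. The methylsulfonyl group stays on C8, and the methyl group stays on C3. Each of those two carbons keeps its hydrogen and is a stereocentre in the product.

That settles the structures. Now I need a yardstick for the energies. Unless something else is named, an energy here is an electronic energy at B3LYP-D3(BJ)/def2-SVP in the gas phase and a barrier is counted from the complex of the two partners.

I start on the reactant side and fix on two pairs of atoms, N2 with C8 and N7 with C3. I take a point on the climb. Once 25% of the stretch of the path in which the bonds change lies behind, the electronic energy at B3LYP-D3(BJ)/def2-SVP in the gas phase has come to 18.7 kcal/mol above the complex of the two partners; N2-C8 measures 2.35 Å (bond order 0.14), N7-C3 measures 2.29 Å (0.17).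

Now I look for the saddle point. Where does the transition state lie? 48% of the stretch of the path in which the bonds change lies before the transition state. And how does it class by the bond changes? Judged by how far the bond changes have come at the transition state, 40% on average (under 40% early, over 60% late), the transition state is central; the per cent of the stretch says where it lies on the way, which is another measure. I commit to that and move on. The path runs in one stage.

How high is the barrier? I write down a 23.5 kcal/mol barrier in electronic energy above the complex of the two partners at B3LYP-D3(BJ)/def2-SVP in the gas phase. Beside it I set a 27.2 kcal/mol barrier in electronic energy above the complex of the two partners at ωB97M-V/def2-TZVP//B3LYP-D3(BJ)/def2-SVP in the gas phase.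

I move on toward the product side and return to N2-C8 and N7-C3. Once 98% of the stretch of the path in which the bonds change lies behind, the electronic energy at B3LYP-D3(BJ)/def2-SVP in the gas phase has come to 3.1 kcal/mol below the complex of the two partners; N2-C8 measures 1.58 Å (bond order 0.91), N7-C3 measures 1.51 Å (0.95).

At 98% of that stretch the path is not yet at its end: the energy there lies 12.3 kcal/mol above the minimum at the product end of the path. Across the path I get a -15.4 kcal/mol reaction energy in electronic energy between the minima at the two ends of the path at B3LYP-D3(BJ)/def2-SVP in the gas phase.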